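Look at the two molecules as drawn before you think about any energy. In `CC(=O)[C:7]#[N+:8][O-:5]` the carbon C7 carries an acetyl group and is triply bonded to N8, which bears the positive formal charge, while O5 at the end bears the negative one. In `CC(C)O[CH:9]=[CH2:4]` the carbon C9 carries an isopropoxy group, and C4 is a plain methylene end. What has to happen to reach `CC(=O)[C:7]1=[N:8][O:5][C@@H:9](OC(C)C)[CH2:4]1`? C7-C4 forms and O5-C9 forms, so a ring closes. In the drawing C7-N8 drops to a double bond and C4-C9 drops to a single bond. The product ring has C7, N8, O5, C9 and C4 as its members, with the acetyl group still on C7 and the isopropoxy group still on C9, now a stereocentre next to O5. At the saddle point the reacting atoms form a ring of five atoms.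

Now you need an energy, and with it a convention: the level is B3LYP-D3(BJ)/def2-SVP in the gas phase and the energies are given in electronic energy, unless something else is named; a barrier is counted from the separated molecules. The saddle point and the minima on both sides were optimised at that level, and every other level is a single point on those structures. How high is the climb at the geometry's own level? The calculation finds a 2.2 kcal/mol barrier in electronic energy above the separated molecules at B3LYP-D3(BJ)/def2-SVP in the gas phase. And where does the step end? The ring closure comes with a -51.5 kcal/mol reaction energy in electronic energy between the separate, relaxed molecules of the two sides at B3LYP-D3(BJ)/def2-SVP in the gas phase.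

What does the same saddle point cost at the other levels? Take them by name, one at a time. The single points at the next level yield an 8.4 kcal/mol barrier in electronic energy above the separated molecules at M06-2X/def2-TZVP//B3LYP-D3(BJ)/def2-SVP in the gas phase. How far is that from the starting value? Set against B3LYP-D3(BJ)/def2-SVP, M06-2X/def2-TZVP//B3LYP-D3(BJ)/def2-SVP raises the barrier, counted from the separated molecules, by 6.2 kcal/mol, both in electronic energy in the gas phase. The reaction energy there is a -54.8 kcal/mol reaction energy in electronic energy between the separate, relaxed molecules of the two sides at M06-2X/def2-TZVP//B3LYP-D3(BJ)/def2-SVP in the gas phase.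

Next in the alphabet you meet a 4.4 kcal/mol barrier in electronic energy above the separated molecules at PBE0-D3(BJ)/def2-TZVP//B3LYP-D3(BJ)/def2-SVP in the gas phase. As for the difference, set against B3LYP-D3(BJ)/def2-SVP, PBE0-D3(BJ)/def2-TZVP//B3LYP-D3(BJ)/def2-SVP raises the barrier, counted from the separated molecules, by 2.2 kcal/mol, both in electronic energy in the gas phase. Beside it stands a -55.2 kcal/mol reaction energy in electronic energy between the separate, relaxed molecules of the two sides at PBE0-D3(BJ)/def2-TZVP//B3LYP-D3(BJ)/def2-SVP in the gas phase.

One level is left, and its single points come to an 8.1 kcal/mol barrier in electronic energy above the separated molecules at ωB97X-D/def2-TZVP//B3LYP-D3(BJ)/def2-SVP in the gas phase. For the two sides of the step you get a -53.2 kcal/mol reaction energy in electronic energy between the separate, relaxed molecules of the two sides at ωB97X-D/def2-TZVP//B3LYP-D3(BJ)/def2-SVP in the gas phase. And the shift? Set against B3LYP-D3(BJ)/def2-SVP, ωB97X-D/def2-TZVP//B3LYP-D3(BJ)/def2-SVP raises the barrier, counted from the separated molecules, by 6.0 kcal/mol, both in electronic energy in the gas phase.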